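How far apart are the barriers of this step from two kinds of calculation, and what do I allow for on a next step of its class?

Let us take it from the groups at the reacting atoms, as drawn in `C[C:2](Cl)=[C:4]=O.BrC=[C:3]=[O:6]>>C[C@:2]1(Cl)[C:4](=O)[O:6]/[C:3]1=C\Br`. C2 bears a methyl group and a chlorine atom, and it has a double bond to C4, which carries a terminal oxygen. In the other molecule, C3 has a double bond to O6 and a double bond to a carbon that bears a bromine atom and a hydrogen. Both starting molecules are open chains as drawn.

The step drawn here, read from left to right, is a [2+2] cycloaddition of two ketenes to a 4-alkylidene beta-lactone (the diketene type).

Each molecule brings two neighbouring atoms to the new ring: C2 and C4 come from `C[C:2](Cl)=[C:4]=O`, and C3 and O6 come from `[O:6]=[C:3]=CBr`. Two bonds form between the molecules. C2-C3 forms between the carbon with the methyl group and the chlorine and the carbon that bears O6. C4-O6 forms between the other ketene carbon and the oxygen of the bromine-bearing molecule. C2-C4 drops to a single bond. C3-O6 drops to a single bond as well. The carbon-chlorine bond and the carbon-bromine bond remain as drawn.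

The product holds a new four-membered ring, running C2, C4, O6, C3 and back to C2. C2 now bears four single bonds, with the configuration drawn, and C4 is the carbonyl carbon of the lactone. C3 keeps its double bond to the carbon with the bromine, now outside the ring.

On geometries from B3LYP-D3(BJ)/def2-SVP throughout: electronic energies in the gas phase, with barriers from the separated molecules.

The barrier of this step: 13.3 kcal/mol at M06-2X/def2-TZVP; 13.0 kcal/mol at ωB97M-V/def2-TZVP; the move, -0.3 kcal/mol.

For that change the class's median is -0.9 kcal/mol over 266 steps computed alike; eight of ten lie between -1.8 kcal/mol and -0.3 kcal/mol; this step lies at the upper edge of that span.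

What to allow for on a next step of this class computed alike: 0.9 kcal/mol around the barrier at M06-2X/def2-TZVP with the class's median added, as in eight of ten or more of these steps.

For this step the sum is 12.4 kcal/mol and the barrier at ωB97M-V/def2-TZVP 13.0 kcal/mol: 0.6 kcal/mol apart, within the allowance.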